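Let us start with what stands on the board. The reactant `C[Si](C)(C)C[CH:6]1[CH:9]=[CH:2][CH:3]=[CH:8]1` is a five-membered carbon ring with two double bonds, and its one saturated ring carbon, C6, bears two things: the hydrogen H6 and a methylene group that leads out to a trimethylsilyl group. On either side of C6 sit the ring carbons C9 and C8, each the end of a double bond. In the product `C[Si](C)(C)C[C:6]1=[CH:9][CH:2]=[CH:3][CH2:8]1` the hydrogen stands on C8, and C6 has become a double-bond carbon that still bears the silylmethyl arm. With labels the whole change is `C[Si](C)(C)C[C@@H:6]1[CH:9]=[CH:2][CH:3]=[CH:8]1>>C[Si](C)(C)C[C:6]1=[CH:9][CH:2]=[CH:3][CH2:8]1`.

We read the bonds off the drawing. H6-C6 breaks. H6-C8 forms. C6-C9 rises to a double bond and C2-C3 rises to a double bond. C9-C2 drops to a single bond and C3-C8 drops to a single bond. The ring skeleton stays as it is; only the hydrogen changes its partner.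

What would one say from the structures alone? The forecaster reasoned that C6 and C8 are neighbours in a small ring, so that the hydrogen should have only a short way to go. It reasoned that H6 would leave C6 only as it comes near C8, so that the two bonds to hydrogen should change side by side. The forecaster pictured the hydrogen as shared between both carbons at the top of the path, and it therefore expected a central transition state. No intermediate and no second phase were expected on the way. For the height, the forecaster thought that the silyl group, one carbon removed from the ring, could help only a little, and it expected a barrier like that of an ordinary substituted ring of this kind.

Now we walk the path. We write two conventions in the corner of the board: the level is B3LYP-D3(BJ)/def2-SVP in the gas phase and the energies are given in electronic energy, unless something else is named; a barrier is counted from the minimum at the reactant end of the path; and by bond order is meant the Wiberg bond order in the IAO basis, by charge the IAO charge.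

We look at the hydrogen and its two carbons near the reactant end: 2% into the stretch of the path in which the bonds change, the electronic energy at B3LYP-D3(BJ)/def2-SVP in the gas phase stands at 6.8 kcal/mol above the minimum at the reactant end of the path; H6-C8 is 1.87 Å long (bond order 0.04), H6-C6 is 1.13 Å long (0.83).

The next thing to ask is where the top lies and how the hydrogen stands there. In the calculation the transition state lies at 49% of the stretch of the path in which the bonds change, and H6-C6 and H6-C8 are about equally far along at the transition state. The climb to that place comes out as a barrier of 22.5 kcal/mol in electronic energy above the minimum at the reactant end of the path at B3LYP-D3(BJ)/def2-SVP in the gas phase. On the same geometries, the second method yields a barrier of 22.2 kcal/mol in electronic energy above the minimum at the reactant end of the path at ωB97M-V/def2-TZVP//B3LYP-D3(BJ)/def2-SVP in the gas phase.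

Beyond the top we keep our eyes on the same three atoms: 73% into the stretch of the path in which the bonds change, the electronic energy at B3LYP-D3(BJ)/def2-SVP in the gas phase stands at 15.3 kcal/mol above the minimum at the reactant end of the path; H6-C8 is 1.18 Å long (bond order 0.72), H6-C6 is 1.56 Å long (0.16).

That leaves the four verdicts. On the height, the blind forecast of 25.0 kcal/mol for the barrier in electronic energy above the minimum at the reactant end of the path at B3LYP-D3(BJ)/def2-SVP in the gas phase lies 2.5 kcal/mol over the calculated value. The blind forecast that the transition state would be central holds: judged by how far the bond changes have come, the transition state is central. As for the course of the path as a whole, the forecast that the path would run in one stage holds: along the path the bonds change in one stage. The sequence of H6-C6 and H6-C8: the forecast that the two bonds would change together along the path is left without a verdict here.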